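`C[Si:5](C)(C)[C:3](c1ccco1)=[O:7]`

C3 is the carbon at the centre of the change. As drawn it has three neighbours: a silicon atom, Si5, that bears three methyl groups; a furan ring, joined through the ring carbon next to the ring oxygen; and O7, held by a double bond. On the left, O7 has no other neighbour. The step as drawn is `C[Si:5](C)(C)[C:3](c1ccco1)=[O:7]>>C[Si:5](C)(C)[O:7][C:3]c1ccco1`. As drawn, from left to right, this step is a 1,2-shift of silicon from carbon to oxygen in an acylsilane. On the right, Si5 is bonded to O7, and C3 has two neighbours, O7 and the furan ring. Si5-O7 forms, Si5-C3 breaks, and C3-O7 drops to a single bond.

The forecaster reasoned that a carbon with two bonds would lie above the ketone, so that the transition state would be late. The forecaster pictured silicon binding O7 while it still held C3, and it expected Si5-O7 to change before Si5-C3. It judged an intermediate implausible beyond that bridged arrangement, so one stage should carry the whole path. The forecaster thought that the furan ring would ease the shift through conjugation with the emerging divalent carbon, and it guessed a single figure for the barrier.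

Now the path itself, followed from the left-hand structure onward. The level is B3LYP-D3(BJ)/def2-SVP in the gas phase and the energies are given in electronic energy, unless something else is named; a barrier is counted from the minimum at the reactant end of the path. Charges are IAO charges and bond orders are Wiberg bond orders in the IAO basis.

Where does the transition state lie? The transition state comes at 31% of the stretch of the path in which the bonds change. The blind forecast that the transition state would be late does not hold: the two forming and breaking bonds have made 46% of their change in bond order at the transition state, on average: by that measure (under 40% early, over 60% late) it is central; where it lies on the way, in per cent of the stretch, is another measure.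

How high does that saddle point stand? The calculation finds a barrier in electronic energy above the minimum at the reactant end of the path at ωB97M-V/def2-TZVP//B3LYP-D3(BJ)/def2-SVP in the gas phase that comes to 27.9 kcal/mol. The energies of the path itself give a barrier in electronic energy above the minimum at the reactant end of the path at B3LYP-D3(BJ)/def2-SVP in the gas phase that comes to 33.8 kcal/mol. The blind forecast of 28.0 kcal/mol for the barrier in electronic energy above the minimum at the reactant end of the path at B3LYP-D3(BJ)/def2-SVP in the gas phase came out 5.8 kcal/mol too low.

The next matter is the two bonds at Si5. Do Si5-O7 and Si5-C3 change together or one after the other? Si5-O7 is half changed at 29% of the stretch of the path in which the bonds change; Si5-C3 is half changed at 39% of that stretch. The blind forecast that Si5-O7 would change before Si5-C3 along the path has the numbers leaning in its favour: they put Si5-O7 ahead, though not by enough on every measure for a firm call.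

The atom to follow from here is Si5, with its contacts to O7 and C3. 50% into the stretch of the path in which the bonds change, the electronic energy at B3LYP-D3(BJ)/def2-SVP in the gas phase stands at 32.5 kcal/mol above the minimum at the reactant end of the path; Si5-O7 is 1.80 Å long (bond order 0.52), Si5-C3 is 2.14 Å long (0.31). 99% into that stretch the energy stands at 26.9 kcal/mol; Si5-O7 is 1.76 Å long (bond order 0.64), Si5-C3 is 2.46 Å long (0.08).

At 99% of that stretch the path is not yet at its end: the energy there lies 2.3 kcal/mol above the minimum at the product end of the path. The step carries a reaction energy in electronic energy between the minima at the two ends of the path at B3LYP-D3(BJ)/def2-SVP in the gas phase that comes to 24.6 kcal/mol.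

How many stages does the path have? The blind forecast that the path would run in one stage holds: the path runs in one stage.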